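The step to look at is `C1C[C:7](=[CH2:1])[C:8]1=[CH2:3].CCC[CH:6]=[O:2]>>CCC[C@H:6]1[CH2:3][C:8]2=[C:7](CC2)[CH2:1][O:2]1`. On the left, C7 and C8 are neighbouring atoms of a four-membered carbon ring, joined by a single bond. Each carries a methylene end: C1 sits on C7 and C3 sits on C8. In the second molecule, the carbonyl carbon C6 bears a propyl group and one hydrogen, and O2 is double-bonded to it.

Which bonds must change? C3-C6 forms and C1-O2 forms, closing a six-membered ring that holds O2, C1, C7, C8, C3 and C6. In the drawn product, C8-C7 has risen to a double bond, while C3-C8, C7-C1 and C6-O2 have each dropped to a single bond.

The step drawn here, read from left to right, is a hetero-Diels-Alder reaction of a diene with a heterodienophile.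

The saddle point and the minima on both sides were optimised at B3LYP-D3(BJ)/def2-SVP. Every other level in this account is a single point on those structures. How high is the barrier at the geometry's own level, and what value does each other level give? Here the level is B3LYP-D3(BJ)/def2-SVP in the gas phase, energies are told in electronic energy and a barrier is measured from the separated molecules, save where something else is named. The path computed for this step runs through the exo saddle point, though the endo one is lower in energy. The calculation gives a barrier of 22.4 kcal/mol above the separated molecules, in electronic energy at B3LYP-D3(BJ)/def2-SVP in the gas phase. Beside it stands a reaction energy that comes to -21.5 kcal/mol between the separate, relaxed molecules of the two sides, in electronic energy at B3LYP-D3(BJ)/def2-SVP in the gas phase.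

What happens when the basis set alone is exchanged? This single point yields a barrier of 26.1 kcal/mol above the separated molecules, in electronic energy at B3LYP-D3(BJ)/def2-TZVP//B3LYP-D3(BJ)/def2-SVP in the gas phase. Going from B3LYP-D3(BJ)/def2-SVP to B3LYP-D3(BJ)/def2-TZVP//B3LYP-D3(BJ)/def2-SVP, in electronic energy in the gas phase, raises the barrier, counted from the separated molecules, by 3.7 kcal/mol. For the whole step, the same calculation has a reaction energy that comes to -15.0 kcal/mol between the separate, relaxed molecules of the two sides, in electronic energy at B3LYP-D3(BJ)/def2-TZVP//B3LYP-D3(BJ)/def2-SVP in the gas phase.

The next level lacks the dispersion term and uses a third basis set. What barrier belongs to it? Here the answer is a barrier of 29.0 kcal/mol above the separated molecules, in electronic energy at B3LYP/6-31G(d)//B3LYP-D3(BJ)/def2-SVP in the gas phase. Going from B3LYP-D3(BJ)/def2-SVP to B3LYP/6-31G(d)//B3LYP-D3(BJ)/def2-SVP, in electronic energy in the gas phase, raises the barrier, counted from the separated molecules, by 6.6 kcal/mol. The balance of the two sides comes out as a reaction energy that comes to -16.3 kcal/mol between the separate, relaxed molecules of the two sides, in electronic energy at B3LYP/6-31G(d)//B3LYP-D3(BJ)/def2-SVP in the gas phase.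

Three levels remain, each built on a different functional. What does the first of them say about this saddle point? Its single point delivers a barrier of 22.7 kcal/mol above the separated molecules, in electronic energy at PBE0-D3(BJ)/def2-TZVP//B3LYP-D3(BJ)/def2-SVP in the gas phase. Going from B3LYP-D3(BJ)/def2-SVP to PBE0-D3(BJ)/def2-TZVP//B3LYP-D3(BJ)/def2-SVP, in electronic energy in the gas phase, moves the barrier, counted from the separated molecules, by 0.3 kcal/mol: the two values count as about the same. Its figure for the whole step is a reaction energy that comes to -26.0 kcal/mol between the separate, relaxed molecules of the two sides, in electronic energy at PBE0-D3(BJ)/def2-TZVP//B3LYP-D3(BJ)/def2-SVP in the gas phase.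

And the second of the three? This one returns a barrier of 26.5 kcal/mol above the separated molecules, in electronic energy at M06-2X/6-311+G(d,p)//B3LYP-D3(BJ)/def2-SVP in the gas phase. Going from B3LYP-D3(BJ)/def2-SVP to M06-2X/6-311+G(d,p)//B3LYP-D3(BJ)/def2-SVP, in electronic energy in the gas phase, raises the barrier, counted from the separated molecules, by 4.1 kcal/mol. The two sides are then separated by a reaction energy that comes to -24.3 kcal/mol between the separate, relaxed molecules of the two sides, in electronic energy at M06-2X/6-311+G(d,p)//B3LYP-D3(BJ)/def2-SVP in the gas phase.

One level is left, and the same two questions go to it. For the saddle point, the calculation arrives at a barrier of 28.0 kcal/mol above the separated molecules, in electronic energy at ωB97M-V/def2-TZVP//B3LYP-D3(BJ)/def2-SVP in the gas phase. For the whole step, it arrives at a reaction energy that comes to -23.0 kcal/mol between the separate, relaxed molecules of the two sides, in electronic energy at ωB97M-V/def2-TZVP//B3LYP-D3(BJ)/def2-SVP in the gas phase. Set against the geometry's own level, going from B3LYP-D3(BJ)/def2-SVP to ωB97M-V/def2-TZVP//B3LYP-D3(BJ)/def2-SVP, in electronic energy in the gas phase, raises the barrier, counted from the separated molecules, by 5.6 kcal/mol.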